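One diene and one alkene, four ways of joining them: that is the fork, and it has to be laid out before any number is worth asking for. The diene is `C1C[C:1]([CH:3]=[CH2:5])=[CH:8]C1`, a five-membered ring that carries a vinyl group on C1; the alkene is `O=[N+]([O-])[CH:6]=[CH2:9]`, with the nitro group on C6 and a plain methylene end at C9. In every path two carbon-carbon bonds form, and the reacting atoms make a ring of six atoms at the transition state. What differs is which end meets which. On path 1 and path 2 the new bonds are C5-C9 and C8-C6, and the nitro-bearing carbon ends up next to the ring-fusion carbon C8. On path 3 and path 4 the new bonds are C5-C6 and C8-C9, and the nitro-bearing carbon ends up next to C5. Within each pair the bonds are the same and only the name differs: path 1 is endo and gives `O=[N+]([O-])[C@H]1CCC=C2CCC[C@H]21`, path 2 is exo and gives `O=[N+]([O-])[C@H]1CCC=C2CCC[C@@H]21`; path 3 is endo and gives `O=[N+]([O-])[C@@H]1CC=C2CCC[C@@H]2C1`, path 4 is exo and gives `O=[N+]([O-])[C@H]1CC=C2CCC[C@@H]2C1`.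

What has to be known? How far apart are the bonding carbons at each saddle point? Which of the two new bonds has come further? How high is each barrier from the common start?

Take the distances of path 1. The optimised saddle point shows 2.03 Å for C5-C9 and 2.63 Å for C8-C6 at the transition state of path 1. A length alone does not say how much bonding there is, and for that a measure is needed: the bond orders are of Wiberg's kind, in the IAO basis, at B3LYP-D3(BJ)/def2-SVP. By that measure, C5-C9 stands at 47% of its change in bond order at the transition state of path 1, while C8-C6 stands at 18% of its change in bond order.

Does the other way of joining look any different? For path 4, the calculation finds that C5-C6 at the transition state of path 4, 2.42 Å, is longer than C8-C9, 2.10 Å. As for bonding, C8-C9 stands at 42% of its change in bond order at the transition state of path 4, and C5-C6 stands at 26% of its change in bond order.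

Now path 2, which makes the bonds of path 1 under the exo name. Here C5-C9 at the transition state of path 2, 2.11 Å, is shorter than C8-C6, 2.50 Å, and at the transition state of path 2, C8-C6 is less advanced than C5-C9.

That leaves path 3, the endo partner of path 4. Its saddle point has 2.43 Å for C5-C6 and 2.12 Å for C8-C9 at the transition state of path 3, and at the transition state of path 3, C8-C9 is further along than C5-C6. On where the saddle points lie along the way, the transition state is early in all four paths.

Geometry says nothing yet about height, and a height needs a convention: energies are given in electronic energy at ωB97M-V/def2-TZVP//B3LYP-D3(BJ)/def2-SVP in the gas phase, unless something else is named, and a barrier is counted from the separated molecules. Path 1 has a 12.2 kcal/mol barrier in electronic energy above the separated molecules at ωB97M-V/def2-TZVP//B3LYP-D3(BJ)/def2-SVP in the gas phase on path 1. Path 4 comes to a 15.2 kcal/mol barrier in electronic energy above the separated molecules at ωB97M-V/def2-TZVP//B3LYP-D3(BJ)/def2-SVP in the gas phase on path 4. Path 2 shows a 13.4 kcal/mol barrier in electronic energy above the separated molecules at ωB97M-V/def2-TZVP//B3LYP-D3(BJ)/def2-SVP in the gas phase on path 2. Path 3 has a 12.7 kcal/mol barrier in electronic energy above the separated molecules at ωB97M-V/def2-TZVP//B3LYP-D3(BJ)/def2-SVP in the gas phase on path 3. How wide is the spread? The four values span a range of 3.0 kcal/mol between the lowest and the highest value of the barrier in electronic energy above the separated molecules at ωB97M-V/def2-TZVP//B3LYP-D3(BJ)/def2-SVP in the gas phase in the series.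

Do the product sides tell the paths apart? The calculation puts path 1 at a reaction energy on path 1 of -47.9 kcal/mol in electronic energy between the separate, relaxed molecules of the two sides at ωB97M-V/def2-TZVP//B3LYP-D3(BJ)/def2-SVP in the gas phase. For path 3 it is a reaction energy on path 3 of -49.5 kcal/mol in electronic energy between the separate, relaxed molecules of the two sides at ωB97M-V/def2-TZVP//B3LYP-D3(BJ)/def2-SVP in the gas phase.

How do the two exo paths stand against path 1? In the computed numbers, from path 4 to path 1 the barrier in electronic energy above the separated molecules at ωB97M-V/def2-TZVP//B3LYP-D3(BJ)/def2-SVP in the gas phase goes down by 3.0 kcal/mol, from 15.2 kcal/mol to 12.2 kcal/mol. Likewise, from path 2 to path 1 the barrier in electronic energy above the separated molecules at ωB97M-V/def2-TZVP//B3LYP-D3(BJ)/def2-SVP in the gas phase goes down by 1.2 kcal/mol, from 13.4 kcal/mol to 12.2 kcal/mol.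

And the two endo paths against each other? Computed, the barrier in electronic energy above the separated molecules at ωB97M-V/def2-TZVP//B3LYP-D3(BJ)/def2-SVP in the gas phase of path 3 and that of path 1 lie 0.5 kcal/mol apart, which counts as about the same. The verdict, then: path 1 and path 3 lie too close to name a winner.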